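The 4-fluorophenyl member: `[CH2:9]=[N+:1]=[N-:3].Fc1ccc([C:8]#[CH:7])cc1>>Fc1ccc([C:8]2=[CH:7][CH2:9][N:1]=[N:3]2)cc1`. The 4-nitrophenyl member: `[CH2:9]=[N+:1]=[N-:3].O=[N+]([O-])c1ccc([C:8]#[CH:7])cc1>>O=[N+]([O-])c1ccc([C:8]2=[CH:7][CH2:9][N:1]=[N:3]2)cc1`. As drawn, from left to right, either reaction is a 1,3-dipolar cycloaddition of a diazo compound to an alkyne.

The single change between the two structures is the group on C8: the 4-fluorophenyl member carries a benzene ring with a fluorine on it, and the 4-nitrophenyl member carries a benzene ring with a nitro group on it. In each, that substituent stands on the ring carbon opposite the one bound to C8, further off from the reacting atoms. The benzene ring itself sits directly on C8, an atom that gains a bond. The partner is the same in both: diazomethane, `[CH2:9]=[N+:1]=[N-:3]`, a chain of three heavy atoms. Its methylene carbon C9 is bound to N1, which bears a positive formal charge, and N3 at the end bears a negative one. The alkyne is terminal: C7 holds a hydrogen and C8 holds the benzene ring. Two bonds form in both reactions, C9-C7 and N3-C8. C9-N1 drops to a single bond, and C7-C8 goes from a triple to a double bond. Each product is a ring of five atoms, C8, C7, C9, N1 and N3, with a nitrogen-nitrogen double bond and a methylene carbon at C9.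

The energies in both media rest on the geometries optimised in the gas phase; a barrier means, for both members, the height above the separated molecules; the kind of energy and the level stay the same throughout: electronic energy, at B3LYP-D3(BJ)/def2-SVP; which barrier is the lower is said only for gaps over 1.0 kcal/mol. The barriers in the gas phase are 13.1 kcal/mol for the 4-fluorophenyl member and 10.3 kcal/mol for the 4-nitrophenyl member: the two lie 2.8 kcal/mol apart, and the 4-nitrophenyl member has the lower barrier. In a conductor-like polarizable continuum model of toluene the barrier is 13.3 kcal/mol for the 4-fluorophenyl member and 9.9 kcal/mol for the 4-nitrophenyl member: the 4-nitrophenyl member has the lower barrier, by 3.4 kcal/mol. The barriers move by +0.2 kcal/mol for the 4-fluorophenyl member and by -0.4 kcal/mol for the 4-nitrophenyl member between the gas phase and the conductor-like model of toluene: the gap (the 4-nitrophenyl member's barrier less the 4-fluorophenyl member's) goes from -2.8 kcal/mol to -3.4 kcal/mol and so moves by 0.6 kcal/mol. For the 326 pairs counted in this class, which 312 reactions make up, the sizes of the moves have these medians: 0.9 kcal/mol for a barrier, 0.3 kcal/mol for a gap; for eight of ten gaps the move is 0.7 kcal/mol or less; where the gap is called in the gas phase, in 225 pairs, the order holds in the conductor-like model of toluene in 211, turns in none and is too close to call in 14; this pair is among those counted. For a further pair of this class, the gap in the conductor-like model of toluene is estimated as the gap in the gas phase, plus or minus 0.7 kcal/mol in eight cases of ten; the barriers themselves move at least twice as far: 0.9 kcal/mol in the median against 0.3 kcal/mol; these numbers are on the change of medium alone, not on how true the continuum model is. With 0.6 kcal/mol, the move of this pair's gap lies within the allowance of 0.7 kcal/mol; the 4-nitrophenyl member has the lower barrier in the gas phase and in the conductor-like model of toluene alike: the order holds.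

How often such an estimate holds was counted on some computed cases of the class; for further cases it may hold less often.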